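`C=[CH:1][C:2](N)=O.C[CH:4]=[C:7](O)O`

Amide carbon C2 and vinyl carbon C1 sit on one side, dihydroxy carbon C7 and methyl-bearing C4 on the other: `C=[CH:1][C:2](N)=O.C[CH:4]=[C:7](O)O>>C=[CH:1][CH:4](C)[C:7](O)(O)[C:2](N)=O`. Two carbon-carbon bonds form, a carbon-carbon bond breaks and a carbon-carbon double bond becomes a single bond: this pattern the step shares with the other members of its class, steps that start from two molecules, all from a public data set, all recomputed at one level. Membership goes by the changing bonds and by which of them share an atom, not by what else the molecules bear; the largest member has 10 non-hydrogen atoms.

One molecule is acrylamide. Its C2 is the carbonyl carbon of a primary amide, holding the oxygen and an amino group. C2 is singly bonded to C1, the inner carbon of a vinyl group, and C1 holds one hydrogen and a double bond to a terminal methylene. The other molecule is an alkene with two hydroxyl groups on one end and a methyl group on the other. C7 holds both hydroxyl groups, C4 holds the methyl group and one hydrogen, and these two carbons share the double bond. Each molecule brings five non-hydrogen atoms, and each brings one adjacent pair of reacting carbons: C1 and C2 from acrylamide, C4 and C7 from the alkene.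

C2-C1 breaks and C7-C2 forms, which moves the amide carbon from C1 onto C7. C4-C1 forms in the same step, and C7-C4 drops to a single bond. At the saddle point the reacting atoms C1, C2, C7 and C4 form a ring of four atoms. The product is one open chain. Its new bonds are C7-C2 and C4-C1. C7 now bears two hydroxyl groups, C4 and the amide carbon C2. C4 now bears the methyl group, one hydrogen, C7 and the vinyl carbon C1.

B3LYP-D3(BJ)/def2-SVP, gas phase, for energies, geometries and harmonic frequencies alike; in this class two molecules meet at the saddle point, and both barriers count from the separated molecules. To the electronic barrier is added the change in zero-point energy, the energy that a molecule's vibrations keep even at absolute zero. This step's barrier: 67.8 kcal/mol in electronic energy, 68.4 kcal/mol with zero-point energy; the correction is +0.6 kcal/mol. Counted over 186 of the class's steps, the correction has a median of +0.9 kcal/mol; the middle four fifths reach from +0.1 kcal/mol to +1.5 kcal/mol; the step told here lies inside that range. The rule to carry over: electronic barrier plus 0.9 kcal/mol gives the barrier with zero-point energy, within 0.8 kcal/mol for at least four in five counted steps. For this step the sum is 68.7 kcal/mol, the computed barrier 68.4 kcal/mol: a gap of 0.3 kcal/mol, inside the margin.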